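I have one step in front of me: `C[N+:3](=[CH2:1])[CH2-:6].CCC[C:2]#[C:4]C>>CCC[C:2]1=[C:4](C)[CH2:1][N:3](C)[CH2:6]1`. The forecaster reasoned at first glance that the two methylene ends on nitrogen should be equivalent. I stay with the drawing for a moment. N3 carries a methyl group and stands between C1 and C6. N3 bears the positive charge and C6 the negative one. C1 is double-bonded to N3. On the other molecule a triple bond joins C2 and C4. C2 carries a propyl group and C4 a methyl group. Two bonds must form: C1-C4 and C6-C2. C1-N3 drops to a single bond. The product has a double bond between C2 and C4. C1, N3, C6, C2 and C4 end up in a ring of five atoms.

The step drawn here, read from left to right, is a 1,3-dipolar cycloaddition of an azomethine ylide to an alkyne.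

Partner A is `[CH2:1]=[N+:3]([CH2-:6])C`, which bears C1, N3 and C6, and partner B is `C[C:4]#[C:2]CCC`, which bears C2 and C4.

Now the expectations, in order. The forecaster reasoned that the step should be strongly exothermic, since two pi bonds would be traded for two sigma bonds. It also reasoned that the ylide would lose its charge separation. The transition state should then sit early on the path. Both forming bonds should still be long there. The forecaster expected the bond to the methyl-bearing carbon to be marginally the tighter one. The barrier came next in its reasoning. The forecaster thought partner A should be reactive even toward an unactivated partner. It judged that an internal alkyne should still be somewhat sluggish, because both alkyl groups would raise its orbital energy. It reasoned that the alkyne would also have to bend at both carbons. It concluded that a real barrier should remain above the complex.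

That is the forecast. I set it down and go to the calculation, one question at a time.

What does the top of the path look like? The optimised structure there carries a single imaginary frequency of 268i cm-1. Of the stretching of the two forming bonds in the imaginary mode, C1-C4 makes up 53%. The path runs in one stage, and along the path C1-C4 and C6-C2 change together.

Now the lengths, one bond at a time. The saddle point has C1-C4 at 2.51 Å at the transition state. The forecast of 2.28 Å for C1-C4 came out 0.23 Å too short. Turning to the other forming bond, I find C6-C2 at 2.50 Å. The forecast of 2.32 Å for C6-C2 came out 0.18 Å too short. In the closed ring I read C1-C4 at 1.51 Å at the product end of the path and C6-C2 at 1.51 Å.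

How far along is the saddle point? I need bond orders for that. Charges are IAO charges and bond orders are Wiberg bond orders in the IAO basis, at B3LYP-D3(BJ)/def2-SVP. The forming bonds show C1-C4 with a bond order of 0.20 at the transition state and C6-C2 with a bond order of 0.20. The bonds of the two partners carry C1-N3 with a bond order of 1.35, N3-C6 with a bond order of 1.35 and C4-C2 with a bond order of 2.58. C1-C4 has made 19% of its change in bond order, and C6-C2 has made 20% of its change in bond order. C6-C2 and C1-C4 are about equally far along at the transition state. On average the two forming bonds stand at 19% of their change in bond order at the transition state. The blind forecast that the transition state would be early holds: the saddle point is early.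

Next I follow the charge. Partner A has given up 0.11 e of charge at the transition state, and partner B has taken up 0.11 e of charge at the transition state. At one end of partner A I set a charge of -0.39 e on C1 at the reactant end of the path beside a charge of -0.31 e on C1 at the transition state.

Then the orbitals. Partner A has the HOMO of partner A at -4.2 eV at B3LYP-D3(BJ)/def2-SVP, and partner B has the HOMO of partner B at -6.7 eV at B3LYP-D3(BJ)/def2-SVP. The gap from the HOMO of partner B to the LUMO of partner A at B3LYP-D3(BJ)/def2-SVP, 6.7 eV, is larger than the gap from the HOMO of partner A to the LUMO of partner B at B3LYP-D3(BJ)/def2-SVP, 5.5 eV.

Now I need energies. Unless something else is named, an energy here is an electronic energy at ωB97M-V/def2-TZVP on geometries from B3LYP-D3(BJ)/def2-SVP in the gas phase and a barrier is counted from the complex of the two partners. I begin with the price of reshaping the partners. The electronic distortion energy of partner A at B3LYP-D3(BJ)/def2-SVP in the gas phase, 4.6 kcal/mol, is smaller than that of partner B, 7.8 kcal/mol. Against that price stands an electronic interaction energy of -11.8 kcal/mol between the two distorted partners at the transition state at B3LYP-D3(BJ)/def2-SVP in the gas phase. Over the whole path the calculation has a reaction energy of -78.7 kcal/mol at ωB97M-V/def2-TZVP//B3LYP-D3(BJ)/def2-SVP in the gas phase, in electronic energy, between the minima at the two ends of the path.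

One question remains: how high is the climb? The computed step has a 6.7 kcal/mol barrier at ωB97M-V/def2-TZVP//B3LYP-D3(BJ)/def2-SVP in the gas phase, in electronic energy, above the complex of the two partners. The blind forecast of 10.0 kcal/mol for the barrier in electronic energy above the complex of the two partners at ωB97M-V/def2-TZVP//B3LYP-D3(BJ)/def2-SVP in the gas phase came out 3.3 kcal/mol too high.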